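`[H]/N=[C:5]([CH:2]=O)/[CH:3]=[N:4]/N`

The ring to look at has four atoms, C2, C5, C3 and N4, and it is the ring of the reacting atoms at the transition state of this step: `[H]/N=[C:5]([CH:2]=O)/[CH:3]=[N:4]/N>>N=[C:5]=[CH:3][N:4](N)[CH:2]=O`. On the left, C5 carries the imine nitrogen with its hydrogen, the formyl carbon C2, and C3. C3 is doubly bonded to N4, and N4 carries an amino group. On the right, the formyl group stands on N4, so it has moved from carbon to nitrogen. C5-C2 breaks and C2-N4 forms. C5-C3 rises to a double bond, and C3-N4 drops to a single bond. The imine nitrogen, C5 and C3 end up joined by two double bonds in a row.

A barrier in a paper is always a barrier at some level. Here the saddle point and the minima on both sides were optimised at B3LYP-D3(BJ)/def2-SVP, and every other level is a single point on those geometries. Before I quote a barrier for this shift, I want some plain answers. How high is it at the geometry's own level? What do the other two levels give for the same structures? How far does each of them lie from the first?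

Barriers are counted from the minimum at the reactant end of the path; unless something else is named they are given in electronic energy, in the gas phase, at B3LYP-D3(BJ)/def2-SVP. For the shift of the formyl group, the calculation finds a barrier of 58.1 kcal/mol in electronic energy above the minimum at the reactant end of the path at B3LYP-D3(BJ)/def2-SVP in the gas phase. The first single point keeps the basis set of the geometry's level and gives a barrier of 58.3 kcal/mol in electronic energy above the minimum at the reactant end of the path at B3LYP/def2-SVP//B3LYP-D3(BJ)/def2-SVP in the gas phase. The second single point changes functional and basis set at once, and there the step has a barrier of 60.3 kcal/mol in electronic energy above the minimum at the reactant end of the path at ωB97M-V/def2-TZVP//B3LYP-D3(BJ)/def2-SVP in the gas phase.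

Now the other end of the path, where the formyl group stands on N4. What separates the reactant from the product? On the geometry's own level, the answer is a reaction energy of 14.3 kcal/mol in electronic energy between the minima at the two ends of the path at B3LYP-D3(BJ)/def2-SVP in the gas phase. The first single point brings a reaction energy of 14.3 kcal/mol in electronic energy between the minima at the two ends of the path at B3LYP/def2-SVP//B3LYP-D3(BJ)/def2-SVP in the gas phase. The second brings a reaction energy of 12.5 kcal/mol in electronic energy between the minima at the two ends of the path at ωB97M-V/def2-TZVP//B3LYP-D3(BJ)/def2-SVP in the gas phase.

Back to the barrier, and to the size of each shift, in the same order of levels. Set against B3LYP-D3(BJ)/def2-SVP, B3LYP/def2-SVP//B3LYP-D3(BJ)/def2-SVP moves the barrier, counted from the minimum at the reactant end of the path, by 0.2 kcal/mol, which counts as about the same, both in electronic energy in the gas phase. For the second single point, set against B3LYP-D3(BJ)/def2-SVP, ωB97M-V/def2-TZVP//B3LYP-D3(BJ)/def2-SVP raises the barrier, counted from the minimum at the reactant end of the path, by 2.2 kcal/mol, both in electronic energy in the gas phase.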